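In `C[C:8]#[N+:3][C-:6](c1cccc(Cl)c1)[CH:4]=[CH2:2]>>C[C:8]1=[N:3][C:6](c2cccc(Cl)c2)=[CH:4][CH2:2]1`, the one bond to be made is C8-C2, and the drawn structures show no bond that has to be broken outright. As drawn, from left to right, this step is a 1,5-electrocyclisation of a C-vinyl nitrile ylide.

The reactant `[CH2:2]=[CH:4][C-:6]([N+:3]#[C:8]C)c1cccc(Cl)c1` is an open chain of five heavy atoms, running C8, N3, C6, C4, C2. At one end, C8 carries a methyl group and is joined to N3 by a triple bond. N3 bears the formal positive charge, and its neighbour C6 bears the formal negative charge. C6 also carries a phenyl ring with chlorine in the meta position, and a single bond joins it to C4. C4 holds one hydrogen and is joined by a double bond to C2, the methylene end of the chain. The two terminal atoms of the chain, C8 and C2, are the pair to be joined.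

C8-C2 forms and closes a five-membered ring. C8-N3 drops to a double bond. C4-C2 drops to a single bond. C6-C4 rises to a double bond. C6-N3 is drawn as a single bond on both sides. The formal charges on N3 and C6 are gone in the product `C[C:8]1=[N:3][C:6](c2cccc(Cl)c2)=[CH:4][CH2:2]1`, where the new ring holds C2 as a methylene group and C4 as a carbon with one hydrogen. The methyl group remains on C8, and the chlorophenyl ring remains on C6.

Both barriers are electronic energies in the gas phase, counted from the reactant at its lowest located minimum, on geometries from B3LYP-D3(BJ)/def2-SVP. This step's barrier is 12.3 kcal/mol at B3LYP/def2-SVP and 11.5 kcal/mol at B3LYP-D3(BJ)/def2-SVP: it moves by -0.8 kcal/mol. Of its class 66 steps are computed alike: for them that move has a median of -0.8 kcal/mol, and eight of ten lie between -1.5 kcal/mol and -0.2 kcal/mol: this step lies inside that span. Add the class's median to a barrier at B3LYP/def2-SVP: in eight of ten or more of these steps the sum lay within 0.7 kcal/mol of the barrier at B3LYP-D3(BJ)/def2-SVP; on a next step of the class allow for as much. On this step itself 12.3 kcal/mol with the median added gives 11.5 kcal/mol, 0.0 kcal/mol from the 11.5 kcal/mol at B3LYP-D3(BJ)/def2-SVP: within that allowance; with nothing added the two barriers lie 0.8 kcal/mol apart; this step is itself among the 66 steps counted.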